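`COC[C:7]1=[C:2](C(=O)OC)[C@H:1]2CC[C@@H:9]1[C:8]2=[O:5]`

Bonds to make: none as drawn. Bonds to break: C1-C8 and C9-C8. The step as drawn: `COC[C:7]1=[C:2](C(=O)OC)[C@H:1]2CC[C@@H:9]1[C:8]2=[O:5]>>COC[C:7]1=[CH:9]CC[CH:1]=[C:2]1C(=O)OC.[C-:8]#[O+:5]`.

The step drawn here, read from left to right, is a cheletropic loss of carbon monoxide from a cyclic ketone to a diene.

Reading the left side: C8 carries O5 as a ketone and bridges C1 and C9, which are also linked by a two-carbon chain and through C2 and C7. C2 bears the ester group and C7 the methoxymethyl group. On the right side, C8 and O5 stand alone as carbon monoxide. The remaining molecule is a six-membered carbon ring. C1-C2 rises to a double bond, C7-C9 rises to a double bond, C2-C7 drops to a single bond, and C8-O5 rises to a triple bond.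

The saddle point and the minima on both sides were optimised at B3LYP-D3(BJ)/def2-SVP, and every other level here is a single point on those geometries. Open questions for myself: how high is the barrier to breaking C1-C8 and C9-C8? What reaction energy goes with it? And how far does each number differ from one level to the next?

The setting, unless another is named: electronic energy, B3LYP-D3(BJ)/def2-SVP, the gas phase, with a barrier measured from the reactant at its lowest located minimum.

Start at the geometry's own level. The calculation gives a barrier that comes to 34.8 kcal/mol above the reactant at its lowest located minimum, in electronic energy at B3LYP-D3(BJ)/def2-SVP in the gas phase. Alongside that comes a 13.3 kcal/mol reaction energy between the separate, relaxed molecules of the two sides, in electronic energy at B3LYP-D3(BJ)/def2-SVP in the gas phase.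

Next comes B3LYP-D3(BJ)/6-31G(d), with a change of basis set. On those geometries the calculation yields a barrier that comes to 33.3 kcal/mol above the reactant at its lowest located minimum, in electronic energy at B3LYP-D3(BJ)/6-31G(d)//B3LYP-D3(BJ)/def2-SVP in the gas phase. Beside it stands a 13.3 kcal/mol reaction energy between the separate, relaxed molecules of the two sides, in electronic energy at B3LYP-D3(BJ)/6-31G(d)//B3LYP-D3(BJ)/def2-SVP in the gas phase. With B3LYP-D3(BJ)/def2-SVP as the reference, B3LYP-D3(BJ)/6-31G(d)//B3LYP-D3(BJ)/def2-SVP gives a barrier, counted from the reactant at its lowest located minimum, that is 1.5 kcal/mol lower, in electronic energy in the gas phase.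

Change of functional now, starting with M06-2X/6-31G(d). Here, on the same geometries, the computed result is a barrier that comes to 35.7 kcal/mol above the reactant at its lowest located minimum, in electronic energy at M06-2X/6-31G(d)//B3LYP-D3(BJ)/def2-SVP in the gas phase. With it comes an 11.3 kcal/mol reaction energy between the separate, relaxed molecules of the two sides, in electronic energy at M06-2X/6-31G(d)//B3LYP-D3(BJ)/def2-SVP in the gas phase. With B3LYP-D3(BJ)/def2-SVP as the reference, M06-2X/6-31G(d)//B3LYP-D3(BJ)/def2-SVP moves the barrier, counted from the reactant at its lowest located minimum, by no more than 0.9 kcal/mol, in electronic energy in the gas phase: the two values count as about the same.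

Then the other basis set for that functional, M06-2X/def2-TZVP. Again on those geometries, what comes out is a barrier that comes to 35.4 kcal/mol above the reactant at its lowest located minimum, in electronic energy at M06-2X/def2-TZVP//B3LYP-D3(BJ)/def2-SVP in the gas phase. Alongside that comes a 6.9 kcal/mol reaction energy between the separate, relaxed molecules of the two sides, in electronic energy at M06-2X/def2-TZVP//B3LYP-D3(BJ)/def2-SVP in the gas phase. With B3LYP-D3(BJ)/def2-SVP as the reference, M06-2X/def2-TZVP//B3LYP-D3(BJ)/def2-SVP moves the barrier, counted from the reactant at its lowest located minimum, by no more than 0.6 kcal/mol, in electronic energy in the gas phase: the two values count as about the same.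

The remaining functional is ωB97X-D/def2-SVP. On the same geometries once more, the calculation finds a barrier that comes to 42.8 kcal/mol above the reactant at its lowest located minimum, in electronic energy at ωB97X-D/def2-SVP//B3LYP-D3(BJ)/def2-SVP in the gas phase. Beside it stands a 17.5 kcal/mol reaction energy between the separate, relaxed molecules of the two sides, in electronic energy at ωB97X-D/def2-SVP//B3LYP-D3(BJ)/def2-SVP in the gas phase. With B3LYP-D3(BJ)/def2-SVP as the reference, ωB97X-D/def2-SVP//B3LYP-D3(BJ)/def2-SVP gives a barrier, counted from the reactant at its lowest located minimum, that is 8.0 kcal/mol higher, in electronic energy in the gas phase.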